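Every bond in this molecule survives the step, and the start and the end carry the same drawing: `COc1cc[c:9]([Br:6])[c:4](-[c:2]2[n:3]3c(n[n:7]2)sc(-c2ccccc2)[n:8]3)[cH:1]1` The moving part is the bond C4-C2, which joins a benzene ring bearing bromine and a methoxy group to a fused pair of rings with a phenyl group at its far end. What happens here is the passage of two joined aromatic rings through one plane. Of the four atoms beside the axis, N3 belongs to a fused ring, N7 is bare, C9 bears a bromine and C1 bears a hydrogen. The neural network potential OrbMol v2 yielded both energies and geometries.

The forecaster, given only the drawing and the motion, reasoned that the ring planes began well away from flat, chiefly because the bulky bromine on C9 could not sit comfortably in the plane of the fused system. It allowed that conjugation across C4-C2 still favoured some flattening, and it therefore settled on a wide twist short of perpendicular. It took the passage with bromine beside N7 to be the easier flat route, as N7 carried no substituent and its ring splayed outward. It judged the cost to come from bromine pressing on the lone pair of N7, both sterically and electrostatically, with bending of the angles at C4 and C2 giving part of it back. On the far edge it thought that H1 on C1, facing N3 and sitting near N8, made a tight contact that might attract slightly and add little. It counted regained conjugation as a minor repayment and dismissed the methoxy and phenyl groups as weak or irrelevant. Overall it looked for a modest barrier.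

The answer now sets that reasoning against the computed path. The potential approximates ωB97M-V with def2-TZVPD. At the saddle point C9 faces N7 and C1 faces N3, and at the saddle point the dihedral angle C9-C4-C2-N3 comes to 179°. A second flat form, C9 beside N3, was left out. The twist about C4-C2 moves from about 50° in the first minimum to 1° in the transition state and to about 50° in the second minimum. For the twist at the start the guess stood at 58°, about 8° too wide. On the edge where C9 faces N7, the closest contact at the transition state is Br6···N7 at 3.04 Å, and where C1 passes N3, H1···N8 closes to 2.17 Å at the saddle point. The ring frame holds still: C4-C2 keeps the value 1.47 Å from start to end, and the angle C4-C2-N7 is 128° at all three points.

Numbers mean gas-phase electronic energy, counted from the first minimum. The rotation passes through a saddle point 2.0 kcal/mol above the start. The path began from a single starting conformer. On the barrier the forecaster gave 6.5 kcal/mol, which is 4.5 kcal/mol too high. The end lies at 0.2 kcal/mol against the start, which counts as level.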